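`CO/[CH:9]=[CH:2]/[CH:4]=[CH2:8].O=C1C=CC(=O)[CH:7]=[C:5]1Br`

In the ring of six reacting atoms, four carbons come from the diene, C9, C2, C4 and C8 in chain order, and two come from `O=C1C=CC(=O)[C:5](Br)=[CH:7]1`, the bromine-bearing C5 and its neighbour C7. Two bonds form, C8-C5 and C9-C7; C5-C7 drops to a single bond, C4-C2 rises to a double bond, and C8-C4 and C2-C9 drop to single bonds. The two reactions differ in one group, the one on C9: the diene `[CH2:8]=[CH:4]/[CH:2]=[CH:9]/OC` carries a methoxy group there, and the diene `[CH2:8]=[CH:4]/[CH:2]=[CH:9]/C` a methyl group. C9 gains a bond in this step, C9-C7, and the varied group stands directly on that reacting atom. C8, at the other end of the diene, is a methylene end in both. Both transition states are endo.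

How high is the barrier with each group? What happens at C9-C7, and what at C8-C5? How evenly do the two new bonds form, and where does the step end?

What follows is electronic energy at ωB97M-V/def2-TZVP on geometries from B3LYP-D3(BJ)/def2-SVP in the gas phase wherever nothing else is named, with each barrier counted from the separated molecules. For the barrier itself, going from the methyl member to the methoxy member lowers the barrier in electronic energy above the separated molecules at ωB97M-V/def2-TZVP//B3LYP-D3(BJ)/def2-SVP in the gas phase by 1.1 kcal/mol, from 12.7 kcal/mol to 11.6 kcal/mol. Beside this stands a further comparison of the two barriers: the barrier in electronic energy above the separated molecules at B3LYP-D3(BJ)/def2-SVP in the gas phase for the methyl member, 6.2 kcal/mol, is higher than that for the methoxy member, 4.5 kcal/mol.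

Now the two transition states, taken bond by bond. The group stands on C9. The next bond to ask about is C9-C7. In the optimised structures, C9-C7 at the transition state of the methyl member, 2.20 Å, is shorter than that bond at the transition state of the methoxy member, 2.38 Å. At the methylene end of the diene, the question passes to C8-C5. There, C8-C5 at the transition state of the methyl member, 2.24 Å, is longer than that bond at the transition state of the methoxy member, 2.07 Å. Within each member, C8-C5 at the transition state of the methyl member, 2.24 Å, is longer than C9-C7, 2.20 Å, and C8-C5 at the transition state of the methoxy member, 2.07 Å, is shorter than C9-C7, 2.38 Å.

Distances are one measure of these bonds, and bond orders are another. The bond orders are of Wiberg's kind, in the IAO basis, at B3LYP-D3(BJ)/def2-SVP. Which of the two new bonds has come further in the methoxy member? In the calculation, at the transition state of the methoxy member, C9-C7 is less advanced than C8-C5. How far have the two forming bonds come in each member? The mean share of their change in bond order that the two forming bonds have made at the transition state of the methyl member, 36%, and that at the transition state of the methoxy member, 36%, are about the same, and the transition state is early in both members. How evenly do they change? The synchronicity at the transition state of the methyl member, 0.94, is larger than that at the transition state of the methoxy member, 0.74.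

Where does the step end? For the two closed products, the calculation has it that the reaction energy in electronic energy between the separate, relaxed molecules of the two sides at ωB97M-V/def2-TZVP//B3LYP-D3(BJ)/def2-SVP in the gas phase for the methyl member, -43.2 kcal/mol, is lower than that for the methoxy member, -41.5 kcal/mol.

Does the C9-C7 distance at the transition state go along with the barrier in this pair?

In this pair the lower barrier in electronic energy above the separated molecules at ωB97M-V/def2-TZVP//B3LYP-D3(BJ)/def2-SVP in the gas phase goes with the longer C9-C7 distance at the transition state.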